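I start with what is drawn. The reactant is `C[SiH:5](C)[C@H:9]1[CH:4]=[CH:7][CH:3]=[C:8]1C=O`. The ring has five carbons. C9 is the one saturated ring carbon, and it carries a hydrogen and the dimethylsilyl group through Si5. C9 has two ring neighbours. C4 carries only a hydrogen and is doubly bonded to C7. C8 carries the formyl group and is doubly bonded to C3. C7 and C3 are joined by a single bond. I write that down and keep it.

Two paths leave this structure. Each moves the silicon from C9 to one neighbour of C9. Both paths break Si5-C9. They part at the bond that forms.

Path 2 sends the silicon to the carbon with the formyl group: `C[SiH:5](C)[C@H:9]1[CH:4]=[CH:7][CH:3]=[C:8]1C=O>>C[SiH:5](C)[C@@:8]1(C=O)[CH:9]=[CH:4][CH:7]=[CH:3]1`. Si5-C8 forms. C9-C4 rises to a double bond, and C3-C7 rises to a double bond. C8-C3 drops to a single bond, and C7-C4 drops to a single bond. C8 is now saturated, and it bears both the silicon and the formyl group.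

Path 1 sends the silicon the other way: `C[SiH:5](C)[C@H:9]1[CH:4]=[CH:7][CH:3]=[C:8]1C=O>>C[SiH:5](C)[C@@H:4]1[CH:9]=[C:8](C=O)[CH:3]=[CH:7]1`. Si5-C4 forms. C9-C8 rises to a double bond, and C7-C3 rises to a double bond. C4-C7 drops to a single bond, and C3-C8 drops to a single bond. C4 is now saturated, and it bears the silicon and a hydrogen. The formyl group stays on C8, a doubly bonded carbon. That is the fork.

What would one expect from the structures alone? The forecaster pictured a bridged transition state that would spread negative charge over the ring carbons. The forecaster reasoned that the formyl group on C8 could take up some of that charge in path 2. In path 1 that group would give little help. The forecaster argued that path 2 would have to build a geminal centre on a carbon already shielded by the formyl group. It reasoned that the product of path 2 would lose the conjugation of the formyl group with the ring double bonds. The forecaster thought that this product would lie above the reactant and that its transition state would be pushed up with it. The forecaster judged that these penalties would outweigh the help from the carbonyl. The forecaster expected that path 1 would have the lower barrier.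

Barriers are counted from the reactant at its lowest located minimum; unless something else is named they are given in electronic energy, in the gas phase, at ωB97M-V/def2-TZVP//B3LYP-D3(BJ)/def2-SVP. On the barriers of the two paths, the blind forecast that path 1 would have the lower barrier does not hold: the barrier in electronic energy above the reactant at its lowest located minimum at ωB97M-V/def2-TZVP//B3LYP-D3(BJ)/def2-SVP in the gas phase on path 1, 12.7 kcal/mol, and that on path 2, 13.7 kcal/mol, are about the same.

I put that as a single gap. In the calculation, the barrier in electronic energy above the reactant at its lowest located minimum at ωB97M-V/def2-TZVP//B3LYP-D3(BJ)/def2-SVP in the gas phase of path 2 and that of path 1 lie 1.0 kcal/mol apart, which counts as about the same. Path 1 and path 2 lie too close to name a winner.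

Next I look at the two products. The reaction energy in electronic energy between the separate, relaxed molecules of the two sides at ωB97M-V/def2-TZVP//B3LYP-D3(BJ)/def2-SVP in the gas phase on path 1, 2.5 kcal/mol, is lower than that on path 2, 4.3 kcal/mol.

Now the transition states themselves. I want to know how far the bonds to silicon have come and where the charge sits. The bond orders are of Wiberg's kind, in the IAO basis and the charges are IAO charges, at B3LYP-D3(BJ)/def2-SVP. The transition state is central in both paths. I take the bonds to silicon one path at a time. Si5-C9 and Si5-C4 are about equally far along at the transition state of path 1. Si5-C9 and Si5-C8 are about equally far along at the transition state of path 2. Setting the paths side by side, the two paths are about the same in the mean share of their change in bond order that the two forming and breaking bonds have made, the charge on Si5 and the synchronicity, all at the transition state.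

That leaves the ring carbons at each shift. I read the carbon that the silicon leaves and the carbon that it reaches. Path 1 shows C9 with a charge of -0.22 e at the transition state of path 1 and C4 with a charge of -0.22 e. Path 2 shows C9 with a charge of -0.24 e at the transition state of path 2 and C8 with a charge of -0.15 e.

I make one more check on the barriers. As a last reading, the barrier in electronic energy above the reactant at its lowest located minimum at B3LYP-D3(BJ)/def2-SVP in the gas phase on path 1, 15.4 kcal/mol, and that on path 2, 16.2 kcal/mol, are about the same.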